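At the reactant end of the path every bond stands as drawn on the left of this reaction: `C1COC(/[CH:9]=[CH:5]/[CH2:2][SiH3:8])O1>>C1COC([C@@H:9]([SiH3:8])[CH:5]=[CH2:2])O1`. As drawn, from left to right, this step is a 1,3-silyl shift of an allylsilane. On the left, a five-membered ring with two oxygen atoms carries a three-carbon chain at the ring carbon between those oxygens. That ring is drawn alike on both sides of the arrow. Along the chain, C9 is the carbon bound to the ring, C5 is the middle carbon and C2 is the end carbon; C9 and C5 share the drawn double bond, and the silyl group, Si8 with its three hydrogens, stands on C2. On the right, Si8 is bound to C9, which also carries the ring and C5 and has become a stereocentre, while C2 is a methylene end doubly bonded to C5. Two bonds are at stake: Si8-C9 forms and Si8-C2 breaks. In the drawing, C5-C9 drops to a single bond and C2-C5 rises to a double bond. The silyl group changes carbon, from C2 to C9, while the chain keeps its three carbons. The drawn structures say nothing on the height of the barrier or on where the transition state lies.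

What follows is electronic energy at B3LYP-D3(BJ)/def2-SVP in the gas phase wherever nothing else is named, with each barrier counted from the minimum at the reactant end of the path. Throughout, bond orders are Wiberg bond orders in the IAO basis. Si8 is the atom to watch, with C2 and C9 as the two carbons in play. Where do Si8-C2 and Si8-C9 stand on the climb? In the calculation, 25% into the stretch of the path in which the bonds change, the electronic energy at B3LYP-D3(BJ)/def2-SVP in the gas phase stands at 33.8 kcal/mol above the minimum at the reactant end of the path; Si8-C9 is 2.58 Å long (bond order 0.07), Si8-C2 is 2.06 Å long (0.69).

Where does the transition state lie? On the computed path, the transition state comes at 53% of the stretch of the path in which the bonds change. How far have the two drawn bonds changed in bond order there? The two forming and breaking bonds have made 50% of their change in bond order at the transition state, on average: by that measure (under 40% early, over 60% late) it is central; where it lies on the way, in per cent of the stretch, is another measure. What do Si8-C9 and Si8-C2 look like at that point? At this saddle point, 53% into the stretch of the path in which the bonds change, the electronic energy at B3LYP-D3(BJ)/def2-SVP in the gas phase stands at 48.8 kcal/mol above the minimum at the reactant end of the path; Si8-C9 is 2.33 Å long (bond order 0.25), Si8-C2 is 2.32 Å long (0.27). How high is that saddle point? The calculation gives a barrier of 48.8 kcal/mol in electronic energy above the minimum at the reactant end of the path at B3LYP-D3(BJ)/def2-SVP in the gas phase and a barrier of 47.1 kcal/mol in electronic energy above the minimum at the reactant end of the path at ωB97M-V/def2-TZVP//B3LYP-D3(BJ)/def2-SVP in the gas phase. The path has a single stage.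

Then the eye returns to C9 and C2 and their distances to Si8. Along the descent, 74% into the stretch of the path in which the bonds change, the electronic energy at B3LYP-D3(BJ)/def2-SVP in the gas phase stands at 39.2 kcal/mol above the minimum at the reactant end of the path; Si8-C9 is 2.13 Å long (bond order 0.58), Si8-C2 is 2.51 Å long (0.10). At 74% of that stretch the path is not yet at its end: the energy there lies 39.4 kcal/mol above the minimum at the product end of the path. The step has a reaction energy in electronic energy between the minima at the two ends of the path at B3LYP-D3(BJ)/def2-SVP in the gas phase that comes to -0.2 kcal/mol.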